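The groups on the reacting atoms can be read straight from the drawings. The nitrile sulfide `[S-:6][N+:5]#[C:3]C1OCCO1` holds a five-membered ring with two oxygen atoms and two methylene groups. The ring carbon between those oxygen atoms carries the chain that reacts. In that chain C3 is triply bonded to N5, and N5 is bonded to S6, the terminal atom; N5 bears the formal positive charge and S6 the formal negative one. The imine `C[C:4](C)=[N:9]C(F)(F)F` has two methyl groups on C4, and C4 is doubly bonded to N9, which bears a trifluoromethyl group. Of the four atoms that react, C3 thus carries the ring carbon, S6 carries no substituent, C4 carries the two methyl groups and N9 the trifluoromethyl group.

The step as drawn is `C1COC([C:3]#[N+:5][S-:6])O1.C[C:4](C)=[N:9]C(F)(F)F>>C[C:4]1(C)[C:3](C2OCCO2)=[N:5][S:6][N:9]1C(F)(F)F`.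

As drawn, from left to right, this step is a 1,3-dipolar cycloaddition of a nitrile sulfide to an imine.

This way round is one of two ways in which these two partners could add; calculation alone does not settle which way such partners take in an experiment.

In the drawing two bonds form: C3-C4 joins a carbon of each partner, and S6-N9 joins the sulfur to the imine nitrogen. C3-N5 is drawn triple on the left and double on the right, and C4-N9 drops to a single bond. The molecule on the right, `CC1(C)C(C2OCCO2)=NSN1C(F)(F)F`, holds two five-membered rings joined by a single bond, and the methyl groups and the trifluoromethyl group stand on neighbouring atoms of the new ring.

Here the level is B3LYP-D3(BJ)/def2-SVP in the gas phase, energies are told in electronic energy and a barrier is measured from the complex of the two partners, save where something else is named. The charges are IAO charges and the bond orders are of Wiberg's kind, in the IAO basis. The path runs in one stage.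

Where on the path does the transition state lie? The transition state lies at 41% of the stretch of the path in which the bonds change. How far have the bond changes come by then? Judged by how far the bond changes have come at the transition state, 36% on average (under 40% early, over 60% late), the transition state is early; the per cent of the stretch says where it lies on the way, which is another measure.

The atoms to look at in that structure are C3 and C4 on one side, S6 and N9 on the other. 41% into the stretch of the path in which the bonds change, the electronic energy at B3LYP-D3(BJ)/def2-SVP in the gas phase stands at 19.2 kcal/mol above the complex of the two partners; C3-C4 is 2.06 Å long (bond order 0.40), S6-N9 is 2.57 Å long (0.27).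

How high is the barrier? The calculation gives a barrier that comes to 19.2 kcal/mol in electronic energy above the complex of the two partners at B3LYP-D3(BJ)/def2-SVP in the gas phase. Beside it stands a barrier that comes to 22.3 kcal/mol in electronic energy above the complex of the two partners at ωB97M-V/def2-TZVP//B3LYP-D3(BJ)/def2-SVP in the gas phase.

What do C3-C4 and S6-N9 look like close to the end of the stretch? 99% into the stretch of the path in which the bonds change, the electronic energy at B3LYP-D3(BJ)/def2-SVP in the gas phase stands at 11.5 kcal/mol below the complex of the two partners; C3-C4 is 1.56 Å long (bond order 0.94), S6-N9 is 1.96 Å long (0.82).

The point at 99% of that stretch is not the path's end: its energy stands 6.8 kcal/mol above the minimum at the product end of the path. The calculation finds a -18.3 kcal/mol reaction energy in electronic energy between the minima at the two ends of the path at B3LYP-D3(BJ)/def2-SVP in the gas phase. With the geometries unchanged, a better level, ωB97M-V/def2-TZVP, gives this step a reaction energy of -29.1 kcal/mol.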